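The question is which bonds this step makes and changes, and at which labelled atoms. On the left, `C[c:10]1[n:6][cH:11][cH:2][n:8][n:4]1` is a six-membered ring of three nitrogen and three carbon atoms, with a methyl group on C10 and a hydrogen on C2, and `C[Se][CH:9]=[CH2:5]` is an alkene with a methylseleno group and a hydrogen on C9 and a methylene end at C5. On the right stands one molecule, `C[Se][C@@H:9]1[C@:10]2(C)[N:6]=[CH:11][C@@H:2]([N:8]=[N:4]2)[CH2:5]1`. The step drawn here, read from left to right, is a Diels-Alder reaction of an azine with an alkene or allene. Two bonds form: C10-C9 joins the ring carbon with the methyl group to the alkene carbon with the selenium, and C2-C5 joins the ring carbon with the hydrogen to the methylene end. No link between two atoms is gone; the old bonds change in order alone. C9-C5 drops to a single bond. In the ring, C10-N4, C10-N6, N8-C2 and C11-C2 each drop to a single bond, while N4-N8 rises to a double bond and N6-C11 rises to a double bond. The product is a bicycle with C10 and C2 as its bridgeheads, and three bridges of two atoms each span them: C9 and C5, N6 and C11, N4 and N8. C10, C2 and C9 are drawn as stereocentres. For both reaction energies the reactant side's energy is taken off the product side's: a difference between the separate, relaxed molecules of the two sides; the geometries, the harmonic frequencies and the energies all come from one level, B3LYP-D3(BJ)/def2-SVP in the gas phase; throughout this class two molecules become one. This step's reaction energy is -14.1 kcal/mol in electronic energy and -9.9 kcal/mol with zero-point energy: a correction of +4.2 kcal/mol. Every vibration keeps some energy even at absolute zero, its zero-point energy; where two molecules join, part of their translation and rotation turns into new vibrations, which add to the product side's zero-point energy. Class aside, over 22,029 computed steps in which two molecules become one, none larger than 28 non-hydrogen atoms, the median of the corrections is +4.5 kcal/mol and four in five fall between +3.4 kcal/mol and +5.6 kcal/mol; without a class to go by, the estimate is the electronic reaction energy plus 4.5 kcal/mol, give or take 1.1 kcal/mol. That count is mostly of cycloadditions, though, and a whole class of any kind can lie outside its margin. Counting this class alone, 586 steps give a median correction of +4.1 kcal/mol, four in five between +3.6 kcal/mol and +4.6 kcal/mol; this step's own correction lies inside that range. With the class known, add 4.1 kcal/mol to a further step's electronic reaction energy to get the one with zero-point energy, with a margin of 0.5 kcal/mol (how far that range reaches from its median); it is the correction's spread that the margin measures: how accurate the reaction energy is at this level is another matter. Worked on this step, the rule by the count of molecules gives -9.6 kcal/mol; computed: -9.9 kcal/mol; 0.3 kcal/mol apart, inside the count's margin of 1.1 kcal/mol. The class's rule, worked likewise: -14.1 kcal/mol plus 4.1 kcal/mol gives -10.0 kcal/mol, 0.1 kcal/mol from the computed -9.9 kcal/mol, inside the class's margin of 0.5 kcal/mol; of the two the class's rule lands nearer.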